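`C/[N:3]=[N+:7](/[O-:4])[C:5](C)=O`

A methyl group on N3 and an acetyl group on N7 stand at the two ends of the nitrogen-nitrogen double bond in the step `C/[N:3]=[N+:7](/[O-:4])[C:5](C)=O>>C/[N:3]=[N:7]/[O:4][C:5](C)=O`.

This step is classed by the bonds that change in it: a carbon-oxygen bond forms and a carbon-nitrogen bond breaks; the other members are steps that start from one molecule, taken from a public data set and computed anew, that share this pattern. Membership goes by the changing bonds and by which of them share an atom, not by what else the molecule bears; the largest member has 10 non-hydrogen atoms.

The reactant is neutral overall and carries two formal charges: N7 bears the positive charge, and O4, joined to N7 by a single bond, bears the negative one. N7 has three neighbours, namely N3, O4 and the acyl carbon C5. Besides N7, C5 carries a methyl group and a carbonyl oxygen. O4 is a terminal atom with N7 as its one neighbour. One bond forms and one breaks in this step, and C5 is common to both: the C5-N7 bond breaks and the C5-O4 bond forms. The acetyl group is therefore attached to N7 on the left of the arrow and to O4 on the right, two atoms that are directly bonded to each other. At the saddle point, C5, O4 and N7 form a ring of three atoms, and N3 lies outside it. The product is a neutral open chain in which O4 links N7 to the acyl carbon, the new bond making an ester oxygen of O4; N7 now has two neighbours, N3 and O4, and both formal charges are gone.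

Measured from the minimum at the reactant end of the path, the two barriers share one level, B3LYP-D3(BJ)/def2-SVP, which also gave geometries and harmonic frequencies; the gas counts as ideal, 1 atm, 298.15 K; in this class one molecule passes through the saddle point. To reach a free energy of activation the electronic barrier is corrected for zero-point energy, for thermal enthalpy and, through minus the temperature times its change, for entropy. A correction of -0.5 kcal/mol leads from this step's barrier of 20.5 kcal/mol in electronic energy to 20.0 kcal/mol in free energy. Counted over 137 of the class's steps, the correction has a median of -2.3 kcal/mol; the middle four fifths reach from -3.4 kcal/mol to -0.6 kcal/mol; the step told here lies over that range. For a further step of the class: its electronic barrier less 2.3 kcal/mol, margin 1.7 kcal/mol: enough in at least four of five counted steps. Applied here the rule yields 18.2 kcal/mol, the calculation 20.0 kcal/mol; that leaves 1.8 kcal/mol, which is outside the margin.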